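The forecaster thought that the nitro group would pull density out of the alkene it stands on. The step on the page is `C1CC1/[CH:2]=[CH:8]/[CH:1]=[CH2:7].C/[CH:3]=[CH:5]/[N+](=O)[O-]>>C[C@H:3]1[C@H:2](C2CC2)[CH:8]=[CH:1][CH2:7][C@@H:5]1[N+](=O)[O-]`. The step drawn here, read from left to right, is a Diels-Alder reaction. Partner A is `[CH2:7]=[CH:1]/[CH:8]=[CH:2]/C1CC1`, which bears C1, C2, C7 and C8, and partner B is `C/[CH:3]=[CH:5]/[N+](=O)[O-]`, which bears C3 and C5.

Any chemist can read the next part straight off the drawing. Partner A carries a cyclopropyl ring on C2. Partner B carries a methyl group on C3 and a nitro group on C5. Two bonds form, C7-C5 and C2-C3, and the atoms C2, C8, C1, C7, C5 and C3 end up in a six-membered ring. C1-C8 rises to a double bond. C7-C1 and C8-C2 drop to single bonds, and C5-C3 drops to a single bond as well. The product keeps the cyclopropyl ring, the methyl group and the nitro group on neighbouring ring carbons.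

The forecaster reasoned that C3 would be the electrophilic carbon, and that C5 would be the less reactive one. The forecaster judged that the cyclopropyl group would raise the occupied orbital of partner A, which would make partner A the nucleophile. It reasoned that C2-C3 should run well ahead of C7-C5, and that the two bonds should be clearly out of step. It expected C2-C3 to be the shorter contact at the transition state, and it expected C7-C5 to stay much longer. The forecaster thought that bringing two molecules together and holding partner A in its reactive shape would carry a free-energy penalty. It expected the methyl group and the cyclopropyl ring to add a further cost. The forecaster inferred its barrier from these costs. The forecaster pictured the shorter bond as past van der Waals contact yet unfinished, and it pictured the longer bond as hardly started. The forecaster concluded that the transition state would be central.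

Now to the calculation, and to the geometry, which is what I want to see before anything else. The saddle point has a single imaginary frequency of 476i cm-1, and the path has a single stage.

Distances are the easiest thing to picture, so I take them one bond at a time. The computed structure has C2-C3 measuring 2.22 Å at the transition state. The forecast of 2.20 Å for C2-C3 turned out 0.02 Å too short, which counts as a hit. The path ends with C2-C3 measuring 1.55 Å at the product end of the path.

The other new bond comes next. The saddle point holds C7-C5 measuring 2.25 Å at the transition state. The forecast of 2.62 Å for C7-C5 turned out 0.37 Å too long. The product ring holds C7-C5 measuring 1.52 Å at the product end of the path.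

A distance tells me where the atoms are, and I also want to know how much bonding lies in those contacts. Bond orders are Wiberg bond orders in the IAO basis and charges are IAO charges, at B3LYP-D3(BJ)/def2-SVP. Between the two new contacts, the bond order of C7-C5 at the transition state, 0.33, and that of C2-C3, 0.37, are about the same. The bonds of the old diene carry C1-C8 with a bond order of 1.38 at the transition state, C8-C2 with a bond order of 1.44 and C7-C1 with a bond order of 1.51. The old double bond of partner B stands at C5-C3 with a bond order of 1.43.

The two new bonds have a synchronicity of 0.92 at the transition state, and along the path C2-C3 and C7-C5 change together. Taking each in turn, C7-C5 stands at 32% of its change in bond order at the transition state, and C2-C3 stands at 38% of its change in bond order. The two bonds are more nearly in step than the forecaster expected. On average the two forming bonds stand at 35% of their change in bond order. The blind forecast that the transition state would be central does not hold: the saddle point is early.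

Then the orbitals and the charge. The calculation has the HOMO of partner A at -6.1 eV at B3LYP-D3(BJ)/def2-SVP and the LUMO of partner B at -2.4 eV at B3LYP-D3(BJ)/def2-SVP. Across the pair, the gap from the HOMO of partner A to the LUMO of partner B at B3LYP-D3(BJ)/def2-SVP, 3.7 eV, is smaller than the gap from the HOMO of partner B to the LUMO of partner A at B3LYP-D3(BJ)/def2-SVP, 7.1 eV. On charge, partner A has given up 0.13 e of charge at the transition state, and partner B has taken up 0.13 e of charge at the transition state.

What remains is the question I ask of any new reaction: what does the whole step give, and how high is the climb? Energies are given in free energy (harmonic, 1 M) at ωB97M-V/def2-TZVP//B3LYP-D3(BJ)/def2-SVP in the gas phase and a barrier is counted from the separated molecules, unless something else is named. The path computed for this step runs through the endo saddle point, though the exo one is lower in energy. The whole step comes with a reaction energy of -28.6 kcal/mol in free energy (harmonic, 1 M) between the separate, relaxed molecules of the two sides at ωB97M-V/def2-TZVP//B3LYP-D3(BJ)/def2-SVP in the gas phase. Now the climb to the saddle point. Keeping the structures of the saddle point and of the minima on both sides as B3LYP-D3(BJ)/def2-SVP gave them, the barrier in free energy (harmonic, 1 M) above the separated molecules in the gas phase is 26.5 kcal/mol at B3LYP-D3(BJ)/def2-SVP, 31.2 kcal/mol at B3LYP-D3(BJ)/def2-TZVP, 31.7 kcal/mol at M06-2X/def2-TZVP, 30.1 kcal/mol at ωB97X-D/def2-SVP and 32.8 kcal/mol at ωB97M-V/def2-TZVP. The blind forecast of 30.5 kcal/mol for the barrier in free energy (harmonic, 1 M) above the separated molecules at ωB97M-V/def2-TZVP//B3LYP-D3(BJ)/def2-SVP in the gas phase turned out 2.3 kcal/mol too low.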